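`O=C([NH2:2])c1ccc2c(-c3ccccc3)cc([CH:6]=[O:4])c-2cc1.[RuH:8]<-1<-2<-3<-4<-56(<-[cH]7[cH]5[cH]1[cH]4[cH]3[cH]72)<-[NH2:1]CC[N]6S(=O)(c1ccc(C)cc1)=[O:3]`

We begin with the organic partner, an azulene aldehyde: C6 is bonded to the five-membered ring, which also holds a phenyl group, and a carboxamide sits on the seven-membered ring. Here it meets a ruthenium hydride complex: `O=C([NH2:2])c1ccc2c(-c3ccccc3)cc([CH:6]=[O:4])c-2cc1.[RuH:8]<-1<-2<-3<-4<-56(<-[cH]7[cH]5[cH]1[cH]4[cH]3[cH]72)<-[NH2:1]CC[N]6S(=O)(c1ccc(C)cc1)=[O:3]>>O=C([NH2:2])c1ccc2c(-c3ccccc3)cc([CH2:6][OH:4])c-2cc1.[Ru:8]<-1<-2<-3<-4<-56([NH:1]CC[N]6S(=[O:3])(=O)c6ccc(C)cc6)<-[cH]6[cH]1[cH]2[cH]5[cH]3[cH]64`. What happens here is the reduction of a carbonyl group by a ruthenium hydride and the amine bound beside it. The ligands of Ru8 at the start include benzene and a tosylated ethylenediamine, and we see H8 on Ru8, H1 on N1 and O3 on the sulfonyl group. The source of both energies and geometries is OrbMol v2 (a neural network potential). At the start and at the end the two drawn molecules lie together as one complex. In the drawing C6-H8 and O4-H1 form while Ru8-H8 and N1-H1 break.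

The forecaster had the drawing, the kind of step, the method and a note on the starting form, and no number. The forecaster reasoned that the sulfonyl group left H8 only moderately basic and N1-H1 fairly acidic. It expected docking through a hydrogen bond from H1 to O4, and judged that counting from this bound minimum kept the barrier modest. It reasoned that the seven-membered ring of the azulene pushed density through to the carbonyl, making C6 a much weaker electrophile than in an ordinary aryl aldehyde. It therefore expected a higher barrier than for benzaldehyde and a later saddle point, with hydride transfer leading the proton. It also expected an uphill step, the lost push-pull conjugation only partly repaid by the new carbon-hydrogen bond. Finally it pictured C6-H8 as still long and Ru8-H8 as modestly stretched.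

Now we go to the board with the results. OrbMol v2 imitates ωB97M-V/def2-TZVPD; a small network trained at that level on like steps corrected its electronic energies. We take the energies first. Values are gas-phase electronic energy, counted from the first minimum. On the board we now write a climb of 29.5 kcal/mol to the saddle point. A single arrangement and conformer of the partners was followed, and a lower one may exist. The guess of 11.0 kcal/mol for the barrier proved 18.5 kcal/mol too low. The second minimum sits 5.3 kcal/mol above the first. The guess for end minus start, 5.5 kcal/mol, turned out 0.2 kcal/mol too high. We add a barrier of 24.2 kcal/mol for the way back.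

What is the hydride doing at the top of the climb? The hydride still bridges metal and carbon at the saddle point, nearer to carbon, while the proton is on the move. C6-H8 is 1.22 Å at the saddle point, and Ru8-H8 is 1.86 Å in the transition state. The guess for C6-H8 at the saddle, 1.50 Å, ended up 0.28 Å too long, and for Ru8-H8 in the transition state the guess stood at 1.78 Å, 0.08 Å too short. And the proton? O4-H1 is 1.26 Å at the saddle point, and at the transition state N1-H1 measures 1.24 Å. The angle Ru8-H8-C6 measures 153° in the transition state, and the angle N1-H1-O4 measures 168° at the saddle point. O4-C6 is 1.33 Å at the saddle, and Ru8-N1 is 2.08 Å at the saddle point. What about H2 and O3? H2···O3 is 1.9 Å before the step, 2.3 Å in the transition state and 1.9 Å after the step.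

We finish with the fine print. No bond lengths are given for the start and the end, as too few were checked. A stop on the way, at an ion pair in which only the hydride has moved, is not ruled out by this method, and it would mean a second saddle point. Zero-point energy is not part of the electronic energies, and a hydrogen moves in this step. Just this step of the cycle was calculated.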